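Question: for the addition of dihydrogen `[H][H]` to the amino-substituted diene `[CH2:8]=[C:4](N)/[C:6](C)=[CH:3]\C`, giving `CC/C(C)=C(/C)N`, how high is the barrier, how long are the changing bonds at the transition state, and where on the path does that transition state lie?

The forecaster thought at once of a cyclic transfer of six electrons in which dihydrogen bridges the two terminal carbons of the diene. It reasoned that dihydrogen offers no low-lying orbital to the diene until its own bond is already stretched. The forecaster expected a barrier above that of ordinary pericyclic cycloadditions. The forecaster reasoned that the amino group on C4 polarizes the diene, and that C8 should be the nucleophilic end. The methyl group on C3 was expected to make that terminus the less reactive one. Dihydrogen should then polarize in turn, with Ha expected to take on proton-like character and Hb hydride-like character. The forecaster argued that this polarization should lower the barrier somewhat, but that the reorganization of dihydrogen should still set its size. For the geometry, the forecaster expected C8-Ha to stand somewhat beyond a normal bond between carbon and hydrogen. The forecaster pictured Hb-Ha as stretched past its equilibrium length but not yet broken. The forecaster judged that the stretched dihydrogen and the still long forming bonds should balance, and it concluded that the transition state should be central.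

Now the drawn structures. For naming, partner A is `[H][H]`, which bears Hb and Ha, and partner B is `[CH2:8]=[C:4](N)/[C:6](C)=[CH:3]\C`, which bears C3, C4, C6 and C8. Two bonds form, C3-Hb and C8-Ha, and one bond, Hb-Ha, breaks. C8-C4 drops to a single bond, C3-C6 drops to a single bond, and C4-C6 rises to a double bond. The reacting atoms C3, C6, C4, C8, Ha and Hb form a ring of six atoms at the transition state.

The geometry comes next, beginning with the bond at the methylene end of partner B. The optimised saddle point has a C8-Ha distance of 1.50 Å at the transition state, against a C8-Ha distance of 1.11 Å at the product end of the path. On this length, the blind forecast of 1.38 Å for C8-Ha at the transition state came out 0.12 Å too short, which counts as a hit. The bond at the other terminus shows a C3-Hb distance of 1.56 Å. Inside partner A, the calculation starts from an Hb-Ha distance of 0.76 Å at the reactant end of the path and arrives at an Hb-Ha distance of 1.08 Å at the transition state. The forecast of 1.05 Å for Hb-Ha came out 0.03 Å too short, which counts as a hit.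

How high is the climb to this geometry? For the energies, what follows is electronic energy at ωB97M-V/def2-TZVP on geometries from B3LYP-D3(BJ)/def2-SVP in the gas phase wherever nothing else is named, with each barrier counted from the separated molecules. The computed result is a barrier of 53.0 kcal/mol in electronic energy above the separated molecules at ωB97M-V/def2-TZVP//B3LYP-D3(BJ)/def2-SVP in the gas phase. As to this height, the blind forecast of 38.0 kcal/mol for the barrier in electronic energy above the separated molecules at ωB97M-V/def2-TZVP//B3LYP-D3(BJ)/def2-SVP in the gas phase came out 15.0 kcal/mol too low.

The remaining question is where the saddle point lies between the two ends of the path. Throughout, charges are IAO charges and bond orders are Wiberg bond orders in the IAO basis, at B3LYP-D3(BJ)/def2-SVP. For the two forming bonds, C3-Hb has covered 44% of the way to its product bond order at the transition state, and C8-Ha has covered 48% of the way to its product bond order. For the breaking bond, Hb-Ha has covered 56% of the way to its product bond order. Over all of them, the three forming and breaking bonds have made 49% of their change in bond order on average. Concerning the position on the path, the blind forecast that the transition state would be central holds: this is a central transition state.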